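`C[S@@:5](=[O:7])[CH2:1][CH2:8]C=O>>C[S:5][OH:7].O=C[CH:8]=[CH2:1]`

`CC(C)O[CH2:8][CH2:1][S@@:5](C)=[O:7]>>CC(C)O[CH:8]=[CH2:1].C[S:5][OH:7]`

Read from left to right, both reactions drawn here are of one class: each is a sulfoxide syn elimination.

The formyl member and the isopropoxy member keep one reacting core: a sulfoxide whose sulfur S5 bears a methyl group, the oxygen O7 and the methylene carbon C1, with C1 joined to C8 and C8 carrying the hydrogen H8. In both reactions H8-O7 forms, H8-C8 breaks and C1-S5 breaks; C8-C1 rises to a double bond and S5-O7 drops to a single bond. The one group that is changed stands on C8, itself a reacting atom. The formyl member has a formyl group there, attached through its carbon, which makes its reactant an aldehyde. The isopropoxy member has an isopropoxy group there, attached through its oxygen, which makes its reactant an ether. Each reaction gives two products. One is the same in both: a sulfenic acid in which S5 keeps its methyl group and O7 carries the former H8. The other is propenal in the formyl member and isopropyl vinyl ether in the isopropoxy member.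

Which barrier is the lower is said only for gaps over 1.0 kcal/mol; the zero of both barriers is the reactant at its lowest located minimum; the kind of energy and the medium stay the same throughout: electronic energy, in the gas phase; the energies at both levels rest on the geometries optimised at B3LYP-D3(BJ)/def2-SVP.

At B3LYP-D3(BJ)/def2-SVP the calculation gives 13.7 kcal/mol for the formyl member and 27.3 kcal/mol for the isopropoxy member; the gap is 13.6 kcal/mol, and the lower barrier is the formyl member's.

The barriers at B3LYP-D3(BJ)/def2-TZVP are 19.6 kcal/mol for the formyl member and 34.4 kcal/mol for the isopropoxy member: the formyl member has the lower barrier, by 14.8 kcal/mol.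

The change from B3LYP-D3(BJ)/def2-SVP to B3LYP-D3(BJ)/def2-TZVP moves the formyl member's barrier by +5.9 kcal/mol and the isopropoxy member's by +7.1 kcal/mol; taken as the isopropoxy member's barrier less the formyl member's, the gap is +13.6 kcal/mol at B3LYP-D3(BJ)/def2-SVP and +14.8 kcal/mol at B3LYP-D3(BJ)/def2-TZVP, a move of 1.2 kcal/mol.

Over 74 counted pairs, made of 69 reactions of this class, the sizes of the moves have these medians: 6.2 kcal/mol for a barrier, 0.7 kcal/mol for a gap; for eight of ten gaps the move is 1.5 kcal/mol or less; among the 59 pairs with a called gap at B3LYP-D3(BJ)/def2-SVP the order is the same at B3LYP-D3(BJ)/def2-TZVP for 54, the other way round for none and too close to call for 5; this pair is among those counted.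

As for a further pair of this class, the gap at B3LYP-D3(BJ)/def2-TZVP is usually found within 1.5 kcal/mol of the gap at B3LYP-D3(BJ)/def2-SVP; a barrier by itself moves by 6.2 kcal/mol in the median, at least twice as far as a gap (0.7 kcal/mol); how true either level is lies outside these numbers.

This pair's own move of the gap, 1.2 kcal/mol, lies within the 1.5 kcal/mol that covers eight cases of ten; the pair's order holds: the formyl member has the lower barrier at B3LYP-D3(BJ)/def2-SVP and at B3LYP-D3(BJ)/def2-TZVP.

How often such an estimate holds was counted on some computed cases of the class; for further cases it may hold less often.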